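`C[C:4](C)=[S+:9][O-:6].CC[C:7](C(=O)OC)=[CH2:2]`

Five atoms make up the ring in which the bonds change: C4, S9 and O6 in one molecule, C2 and C7 in the other. The step as drawn is `C[C:4](C)=[S+:9][O-:6].CC[C:7](C(=O)OC)=[CH2:2]>>CC[C@@:7]1(C(=O)OC)[C:4](C)(C)[S:9][O:6][CH2:2]1`.

The step drawn here, read from left to right, is a 1,3-dipolar cycloaddition of a sulfine (a thiocarbonyl oxide) to an alkene.

C4 carries two methyl groups and a double bond to S9, and S9 bears O6. C7 carries the ethyl group and the ester group, and C2 is the methylene end of its double bond. Two new bonds are needed to close the ring: C4-C7 forms, and O6-C2 forms. C4-S9 drops to a single bond, and C7-C2 drops to a single bond. In the product the ring runs from C7 through C4, S9, O6 and C2 and back to C7. The transition state of this step is exo, with the ester carbonyl group s-trans to the C7-C2 double bond.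

How high is the saddle point on the way to this ring? And is its height one number, or does it depend on how it is counted and with which method?

Barriers are counted from the separated molecules; unless something else is named they are given in electronic energy, in the gas phase, at ωB97M-V/def2-TZVP//B3LYP-D3(BJ)/def2-SVP. For this step the calculation gives a barrier of 20.3 kcal/mol in electronic energy above the separated molecules at ωB97M-V/def2-TZVP//B3LYP-D3(BJ)/def2-SVP in the gas phase.

From where else can the count start? The saddle point stays where it is while the starting point changes. The same step also carries a barrier of 27.0 kcal/mol in electronic energy above the complex of the two partners at ωB97M-V/def2-TZVP//B3LYP-D3(BJ)/def2-SVP in the gas phase.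

How far apart do the two zeros lie? Counted from the complex of the two partners the barrier in electronic energy at B3LYP-D3(BJ)/def2-SVP in the gas phase is 10.1 kcal/mol higher than counted from the separated molecules. The depth of the complex is no sharp number here: in a double-zeta basis close partners borrow each other's basis functions, and that lowers both the complex and the transition state by a few kcal/mol against the separated molecules.

What happens when the geometries stay and the method changes? On the geometries optimised at B3LYP-D3(BJ)/def2-SVP, the saddle point's and those of the minima on both sides, the barrier in electronic energy above the separated molecules in the gas phase comes to 8.3 kcal/mol at B3LYP-D3(BJ)/def2-SVP, 21.9 kcal/mol at B3LYP/6-31G(d), 8.2 kcal/mol at PBE0-D3(BJ)/def2-SVP and 20.3 kcal/mol at ωB97M-V/def2-TZVP.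

How far do two of these figures stand from the figure of the optimisation itself? Set against B3LYP-D3(BJ)/def2-SVP, B3LYP/6-31G(d)//B3LYP-D3(BJ)/def2-SVP raises the barrier, counted from the separated molecules, by 13.6 kcal/mol, both in electronic energy in the gas phase. Set against B3LYP-D3(BJ)/def2-SVP, PBE0-D3(BJ)/def2-SVP//B3LYP-D3(BJ)/def2-SVP moves the barrier, counted from the separated molecules, by 0.1 kcal/mol, which counts as about the same, both in electronic energy in the gas phase.

Where does the step lead? The path shows a reaction energy of -22.2 kcal/mol in electronic energy between the minima at the two ends of the path at B3LYP-D3(BJ)/def2-SVP in the gas phase. The ring closes with a reaction energy of -19.8 kcal/mol in electronic energy between the minima at the two ends of the path at ωB97M-V/def2-TZVP//B3LYP-D3(BJ)/def2-SVP in the gas phase.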